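A: How close must the two reacting carbons stand at the transition state, and how high is the climb to reach it? The step as drawn is `c1(CCCc2n(O)ncc2[CH:6]N)ccccc1.O=S([CH:4]=[CH2:7])(c1ccccc1)=O>>On1ncc([C@@H:6](N)[CH2:7][CH:4]S(c2ccccc2)(=O)=O)c1CCCc1ccccc1`.

A: The step is an attack of a carbon radical on an alkene that bears an acceptor group.

B: Read the structures for me. What changes, and what sits around the reacting atoms?

A: One bond forms, C6-C7. C7-C4 becomes single. C6 carries one hydrogen and an amino group, and it is joined to a ring carbon of the substrate. That ring is five-membered, with two adjacent nitrogens, and one of them bears a hydroxy group. The neighbouring ring carbon carries a chain of three methylene groups that ends in a phenyl ring. C7 is the terminal methylene carbon of the phenyl vinyl sulfone, and C4 bears the phenylsulfonyl group.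

B: Then two lengths are open. How long is the forming bond at the saddle point, and how far has the alkene bond stretched there?

A: The optimised transition state has C6-C7 at 2.15 Å at the transition state and C7-C4 at 1.36 Å at the saddle.

B: What are the reference lengths on either side?

A: The reactant side has C7-C4 measuring 1.32 Å in the path's first minimum. The product side has C7-C4 at 1.48 Å at the product end of the path and C6-C7 at 1.56 Å at the product end of the path.

B: Now the energy. How large is the barrier?

A: The origin of the structures and energies is OrbMol v2, a neural network potential. Gas-phase electronic energy is meant, measured from the partners' complex. The calculation gives this step a barrier of 8.1 kcal/mol. A single arrangement and conformer of the partners was followed, and a lower one may exist.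

B: And where does the step finish?

A: In the calculation, the step comes out with a -8.2 kcal/mol reaction energy, between the two end minima. The potential aims to copy ωB97M-V in def2-TZVPD.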